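The amine `C[CH2:3][CH:6](C)[NH2:5]` carries its nitrogen N5 on the carbon C6, which also bears a methyl group, a hydrogen and the ethyl group that begins at the methylene carbon C3. The partner `[H]/[N:7]=[N:1]\[NH2:2]` is a chain of three nitrogen atoms: N7 is doubly bonded to the middle atom N1, and N1 is singly bonded to the terminal amino nitrogen N2. The products are the imine `[H]/[N:5]=[CH:6]/C`, ethane `C[CH3:3]` and `[H]/[N:7]=[NH+:1]\[NH-:2]`, an isomer of the nitrogen chain in which N1 bears a hydrogen and a formal positive charge while N2 bears a formal negative charge.

Comparison of the two sides shows what has to happen. The bond C6-C3 breaks and sets the ethyl group free. The bond N2-H2 breaks and the bond C3-H2 forms, so the ethyl group leaves as ethane with a hydrogen taken from the amino end of the chain. The bond N5-H5 breaks and the bond H5-N1 forms, so the amine hands one of its hydrogens to the middle nitrogen. The bond C6-N5 rises to a double bond. The nitrogen chain thus gives one hydrogen at N2 and takes another at N1.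

Three questions are open. Do the two hydrogen transfers and the carbon-carbon cleavage run in one passage? Which of the changes comes first? Where on the way does the energy reach its top, and how high is it?

Two conventions are needed for the walk along the path: the bond orders are of Wiberg's kind, in the IAO basis, and the level is B3LYP-D3(BJ)/def2-SVP in the gas phase and the energies are given in electronic energy, unless something else is named; a barrier is counted from the complex of the two partners. As to the overall shape, the path runs in one stage.

The place to look at on the reactant side is the ethyl group and its two neighbours, C6 on one hand and H2 on the other, with H5 between its two nitrogens for reference: 26% into the stretch of the path in which the bonds change, the electronic energy at B3LYP-D3(BJ)/def2-SVP in the gas phase stands at 37.6 kcal/mol above the complex of the two partners; H5-N1 is 1.87 Å long (bond order 0.08), C3-H2 is 1.86 Å long (0.06), N5-H5 is 1.02 Å long (0.83), C6-C3 is 2.05 Å long (0.73), N2-H2 is 1.02 Å long (0.82).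

The next thing to locate is the summit. According to the calculation, the transition state lies at 55% of the stretch of the path in which the bonds change, and judged by how far the bond changes have come, the transition state is central. The climb to it comes out as a barrier of 62.3 kcal/mol in electronic energy above the complex of the two partners at B3LYP-D3(BJ)/def2-SVP in the gas phase. A single-point energy on the same geometries gives a barrier of 71.7 kcal/mol in electronic energy above the complex of the two partners at ωB97M-V/def2-TZVP//B3LYP-D3(BJ)/def2-SVP in the gas phase.

What is the sequence of the bond changes? For the hydrogen that goes to carbon, along the path N2-H2 and C3-H2 change together. For the hydrogen that passes between the nitrogens, along the path N5-H5 and H5-N1 change together. Between the two transfers, along the path C3-H2 changes before H5-N1, and along the path N5-H5 lags behind C6-C3.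

What remains to be inspected lies at the product end, where the hydrogen H5 and its two nitrogen neighbours N5 and N1 deserve attention: 98% into the stretch of the path in which the bonds change, the electronic energy at B3LYP-D3(BJ)/def2-SVP in the gas phase stands at 31.7 kcal/mol above the complex of the two partners; H5-N1 is 1.08 Å long (bond order 0.67), C3-H2 is 1.09 Å long (0.89), N5-H5 is 1.61 Å long (0.20), C6-C3 is 2.79 Å long (0.01), N2-H2 is 1.93 Å long (0.06).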